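`C/[C:8](=[CH:7]/[C:2](C(F)(F)F)=[O:1])[O:3][C:9](=O)c1ccccc1F>>C[C:8](/[CH:7]=[C:2](/C(F)(F)F)[O:1][C:9](=O)c1ccccc1F)=[O:3]`

`C/[C:8](=[CH:7]/[C:2](C(F)(F)F)=[O:1])[O:3][C:9](=O)C1OCCO1>>C[C:8](/[CH:7]=[C:2](/C(F)(F)F)[O:1][C:9](=O)C1OCCO1)=[O:3]`

Read from left to right, both reactions drawn here are of one class: each is a 1,5-shift of an acyl group between the two oxygens of an enol ester of a 1,3-dicarbonyl compound.

What stays the same in both reactions is the chain of five atoms O1, C2, C7, C8 and O3, with everything it carries. C2 bears a trifluoromethyl group and is double-bonded to O1, which makes that end a trifluoromethyl ketone. C7 bears one hydrogen and is double-bonded to C8. C8 bears a methyl group and O3, the ester oxygen of the enol ester, and O3 is bound to the acyl carbon C9, which keeps its own carbonyl oxygen throughout.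

In both the 2-fluorophenyl member and the 1,3-dioxolan-2-yl member, the new bond O1-C9 forms and O3-C9 breaks. As drawn, C8-O3 rises to a double bond, C2-C7 rises to a double bond, C7-C8 drops to a single bond and O1-C2 drops to a single bond.

The one group that is changed sits directly on C9, an atom that gains one bond and loses another. In the 2-fluorophenyl member it is a benzene ring with fluorine on the ring carbon next to the point of attachment. In the 1,3-dioxolan-2-yl member it is a saturated five-membered ring with two oxygens, attached through the carbon between them.

Each product is an isomer of its reactant: C8 is now a methyl ketone carbon, and the acyl group stands on O1, the enol ester oxygen at C2.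

No structure is optimised anew in the solvent model: the geometries are the gas-phase ones; both members' barriers are counted from the reactant at its lowest located minimum; at 1.0 kcal/mol or less a gap counts as too close to call; every barrier below is an electronic energy at B3LYP-D3(BJ)/def2-SVP. For the 2-fluorophenyl member the barrier in the gas phase is 13.8 kcal/mol, for the 1,3-dioxolan-2-yl member it is 10.6 kcal/mol; the gap is 3.2 kcal/mol, and the lower barrier is the 1,3-dioxolan-2-yl member's. In a conductor-like polarizable continuum model of toluene one finds a barrier of 14.3 kcal/mol for the 2-fluorophenyl member and of 11.2 kcal/mol for the 1,3-dioxolan-2-yl member, a gap of 3.1 kcal/mol with the 1,3-dioxolan-2-yl member as the lower. With the change of medium the 2-fluorophenyl member's barrier moves by +0.5 kcal/mol and the 1,3-dioxolan-2-yl member's by +0.6 kcal/mol; the gap, the 1,3-dioxolan-2-yl member's barrier less the 2-fluorophenyl member's, goes from -3.2 kcal/mol to -3.1 kcal/mol: a move of 0.1 kcal/mol. For the 311 pairs counted in this class, which 235 reactions make up, barriers move by 0.3 kcal/mol in the median, gaps by 0.2 kcal/mol, each taken without its sign; in eight of ten pairs the gap moves by 0.5 kcal/mol at most; of the 175 pairs whose gap is called in the gas phase, the order is kept in the conductor-like model of toluene by 158, turned round by none and too close to call for 17; this pair is one of those counted. As for a further pair of this class, carry the gap over from the gas phase to the conductor-like model of toluene unchanged and allow 0.5 kcal/mol, which covers eight cases of ten; a barrier by itself moves by 0.3 kcal/mol in the median, more than a gap (0.2 kcal/mol) but less than twice as far; these numbers are on the change of medium alone, not on how true the continuum model is. This pair's gap moves by 0.1 kcal/mol, within the 0.5 kcal/mol that eight of ten keep; and the order stands: the lower barrier is the 1,3-dioxolan-2-yl member's in the gas phase and in the conductor-like model of toluene.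

How often such an estimate holds was counted on some computed cases of the class; for further cases it may hold less often.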